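Here is the step we have on the board today: `C/[C:1](=[CH:3]/[C:6](C(F)(F)F)=[O:2])[O:5][CH:9]=O>>C[C:1](/[CH:3]=[C:6](/C(F)(F)F)[O:2][CH:9]=O)=[O:5]`.

The forecaster thought at once of the formyl group leaving O5 for O2, so that the enol ester would swap ends of the skeleton. The step drawn here, read from left to right, is a 1,5-shift of an acyl group between the two oxygens of an enol ester of a 1,3-dicarbonyl compound.

Let us read the two sides slowly. On the left C1 carries the methyl group and O5, and O5 carries the formyl carbon C9. C1 is double-bonded to C3, C3 is joined to C6, and C6 carries the trifluoromethyl group and the carbonyl oxygen O2. On the right C9 is bonded to O2, C1 is a ketone carbon with O5 as its oxygen, and C3 is double-bonded to C6. So O2-C9 forms and O5-C9 breaks. Along the backbone C6-C3 rises to a double bond, C1-O5 rises to a double bond, O2-C6 drops to a single bond and C3-C1 drops to a single bond.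

The forecaster pictured O2 attacking C9 while the O5-C9 bond lengthened. The forecaster reasoned that the trifluoromethyl group would pull electron density out of the carbonyl at C6. It reasoned that this would make O2 a poor nucleophile. It expected the weak nucleophile to push the barrier upward. The forecaster reasoned that the breaking and forming bonds were of the same type and that the cyclic array was nearly symmetric. It concluded that the transition state should be balanced between the two ends of the path. The forecaster expected the forming O2-C9 bond to come out slightly longer than the breaking O5-C9 bond.

Now to the saddle point itself. The calculation locates it with a single imaginary frequency of 378i cm-1, and the path runs in one stage.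

We follow the bond that has to go. The reactant has an O5-C9 distance of 1.37 Å at the reactant end of the path. The optimised saddle point has an O5-C9 distance of 1.73 Å at the transition state. The forecast of 1.85 Å for O5-C9 came out 0.12 Å too long, which counts as a hit.

Next comes the bond being made, with an O2-C9 distance of 1.72 Å. The forecast of 1.95 Å for O2-C9 came out 0.23 Å too long. The path ends with an O2-C9 distance of 1.38 Å at the product end of the path. Side by side on the board, O2-C9 at the transition state, 1.72 Å, and O5-C9, 1.73 Å, are about the same.

Lengths are one currency, and we now want bond orders. Bond orders are Wiberg bond orders in the IAO basis and charges are IAO charges, at B3LYP-D3(BJ)/def2-SVP. C9 stands between its two oxygens with a bond order of 0.49 for O2-C9 at the transition state and a bond order of 0.49 for O5-C9. On the carbon-carbon side of the backbone we have a bond order of 1.42 for C6-C3 and a bond order of 1.30 for C3-C1. The carbon-oxygen bonds at C1 and C6 carry a bond order of 1.44 for C1-O5 and a bond order of 1.39 for O2-C6.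

Then the motion across the saddle point. Of the stretching of the two forming and breaking bonds in the imaginary mode, O2-C9 makes up 49%, and of the stretching of the two forming and breaking bonds in the imaginary mode, O5-C9 makes up 51%.

How far has each partner at C9 come? O2-C9 has covered 49% of the way to its product bond order at the transition state. O5-C9 has covered 52% of the way to its product bond order. The two forming and breaking bonds have made 50% of their change in bond order on average. On where the saddle point lies along the path, the blind forecast that the transition state would be central holds: the transition state is central.

That leaves the energies, and we fix our terms for them. The level is B3LYP-D3(BJ)/def2-TZVP//B3LYP-D3(BJ)/def2-SVP in the gas phase and the energies are given in electronic energy, unless something else is named; a barrier is counted from the minimum at the reactant end of the path. We start with the overall balance of the step, a reaction energy of 0.9 kcal/mol in electronic energy between the minima at the two ends of the path at B3LYP-D3(BJ)/def2-TZVP//B3LYP-D3(BJ)/def2-SVP in the gas phase.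

What does a surrounding medium do to the climb? Going from the gas phase to the SMD (solvation model based on density) continuum model of acetonitrile at B3LYP-D3(BJ)/def2-SVP, in electronic energy, moves the barrier, counted from the reactant at its lowest located minimum, by 0.2 kcal/mol, which counts as about the same. Going from the gas phase to the SMD (solvation model based on density) continuum model of toluene at B3LYP-D3(BJ)/def2-SVP, in electronic energy, moves the barrier, counted from the reactant at its lowest located minimum, by 0.1 kcal/mol, which counts as about the same.

And how does the height depend on the functional and basis set we use? Keeping the structures of the saddle point and of the minima on both sides as B3LYP-D3(BJ)/def2-SVP gave them, the barrier in electronic energy above the minimum at the reactant end of the path in the gas phase is 12.4 kcal/mol at B3LYP-D3(BJ)/def2-SVP, 12.1 kcal/mol at B3LYP-D3(BJ)/6-31G(d), 16.3 kcal/mol at M06-2X/def2-TZVP, 11.6 kcal/mol at PBE0-D3(BJ)/def2-TZVP and 12.3 kcal/mol at B3LYP-D3(BJ)/def2-TZVP. The blind forecast of 28.0 kcal/mol for the barrier in electronic energy above the minimum at the reactant end of the path at B3LYP-D3(BJ)/def2-TZVP//B3LYP-D3(BJ)/def2-SVP in the gas phase came out 15.7 kcal/mol too high.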